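Look at what sits on the reacting atoms in this step: `CC(C)/[CH:8]=[S+:6]/[O-:3].C[C:5](C=O)=[CH2:2]>>CC(C)[C@H:8]1[S:6][O:3][CH2:2][C@@:5]1(C)C=O`. In the left-hand molecule, C8 carries an isopropyl group and one hydrogen, and it is double-bonded to S6. S6 bears the formal positive charge, and its neighbour O3 bears the formal negative one. In the other molecule, C5 carries a methyl group and an aldehyde group, and its partner C2 is a bare methylene end.

Which ends meet? Read the product and you can see it: C8-C5 forms and O3-C2 forms, so two new bonds link the molecules. C8-S6 drops to a single bond, and C5-C2 drops to a single bond. The product ring, as drawn, holds five atoms: C8, S6, O3, C2 and C5. Notice what that does to C5: it now has four carbon neighbours.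

The step drawn here, read from left to right, is a 1,3-dipolar cycloaddition of a sulfine (a thiocarbonyl oxide) to an alkene.

The transition state is endo, with the aldehyde's carbonyl group s-trans to the reacting C5-C2 double bond, and at this saddle point the reacting atoms form a ring of five atoms. Its structure and the minima on both sides were optimised at B3LYP-D3(BJ)/def2-SVP, and every other level you meet here is a single point on those geometries. So what are the open questions? How high is the barrier at the geometry's own level, what do the other levels give, and how far apart do the numbers lie?

Barriers are counted from the separated molecules; unless something else is named they are given in electronic energy, in the gas phase, at B3LYP-D3(BJ)/def2-SVP.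

Start at home: the calculation gives a barrier of 4.6 kcal/mol in electronic energy above the separated molecules at B3LYP-D3(BJ)/def2-SVP in the gas phase. What comes next? Take the level whose name begins the same way, and you have a barrier of 16.0 kcal/mol in electronic energy above the separated molecules at B3LYP/6-31G(d)//B3LYP-D3(BJ)/def2-SVP in the gas phase. And the remaining level? For that single point you read a barrier of 9.5 kcal/mol in electronic energy above the separated molecules at M06-2X/6-311+G(d,p)//B3LYP-D3(BJ)/def2-SVP in the gas phase.

Now turn to the product side of the step. The geometry's own level assigns a -37.3 kcal/mol reaction energy in electronic energy between the separate, relaxed molecules of the two sides at B3LYP-D3(BJ)/def2-SVP in the gas phase. On the same structures, the next single point yields a -25.1 kcal/mol reaction energy in electronic energy between the separate, relaxed molecules of the two sides at B3LYP/6-31G(d)//B3LYP-D3(BJ)/def2-SVP in the gas phase. The remaining one yields a -41.3 kcal/mol reaction energy in electronic energy between the separate, relaxed molecules of the two sides at M06-2X/6-311+G(d,p)//B3LYP-D3(BJ)/def2-SVP in the gas phase.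

Back to the barrier: how far apart are the levels? Keep the same order of levels. For the first single point, set against B3LYP-D3(BJ)/def2-SVP, B3LYP/6-31G(d)//B3LYP-D3(BJ)/def2-SVP raises the barrier, counted from the separated molecules, by 11.4 kcal/mol, both in electronic energy in the gas phase. For the second, set against B3LYP-D3(BJ)/def2-SVP, M06-2X/6-311+G(d,p)//B3LYP-D3(BJ)/def2-SVP raises the barrier, counted from the separated molecules, by 4.9 kcal/mol, both in electronic energy in the gas phase. Outside that comparison, for steps of this kind the more reliable ωB97M-V/def2-TZVP puts the reaction energy about 12 kcal/mol higher than M06-2X/6-311+G(d,p) does, which would make it about -29 kcal/mol for this step. ωB97M-V/def2-TZVP also gives this step a barrier of 17.0 kcal/mol.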